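`CC[C@@:4]1(C(F)F)[CH2:1][C:8](=O)[O:5]1`

How do I read this beta-lactone step from its structures, and how far does its barrier depend on the kind of calculation behind it?

Look at the reaction as drawn, where C4 carries an ethyl group and a difluoromethyl group: `CC[C@@:4]1(C(F)F)[CH2:1][C:8](=O)[O:5]1>>CC[C:4](C(F)F)=[O:5].O=[C:8]=[CH2:1]`. As drawn, from left to right, this step is a [2+2] cycloreversion of a beta-lactone to a ketene and a carbonyl compound.

Beyond those two groups, C4 has bonds to C1 and O5, so four different substituents stand on it and it is a stereocentre in the lactone. C1 is a methylene carbon with two hydrogens, bonded to C4 and C8. C8 is the carbonyl carbon of the lactone, bonded to C1, to O5 and to its carbonyl oxygen. O5 is the ring oxygen, joined to C4 and C8. The atoms C1, C4, O5 and C8 make up a four-membered ring.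

Two bonds of that ring break: C1-C4 and O5-C8. The other two ring bonds stay in place: C1-C8 rises to a double bond, and C4-O5 rises to a double bond. The ethyl and difluoromethyl groups stay on C4, the two hydrogens stay on C1, and the carbonyl oxygen stays on C8.

The ring is gone, and two molecules stand in its place. One is the ketone `CC[C:4](=[O:5])C(F)F`, where C4 now bears a carbonyl oxygen, O5, and has lost its stereocentre. The other is the ketene `[CH2:1]=[C:8]=O`, where C1 is a methylene end doubly bonded to C8, and C8 now bears two double bonds.

The geometries come from B3LYP-D3(BJ)/def2-SVP; the barriers, electronic energies in the gas phase, count from the reactant at its lowest located minimum. 59.9 kcal/mol at M06-2X/def2-TZVP, 60.1 kcal/mol at ωB97M-V/def2-TZVP: this step's barrier moves by +0.2 kcal/mol between the two. That move has a median of +0.7 kcal/mol in its class (164 steps computed alike) and runs from +0.1 kcal/mol to +1.6 kcal/mol in eight of ten: this step lies inside that span. What to allow for on a next step of this class computed alike: 0.9 kcal/mol around the barrier at M06-2X/def2-TZVP with the class's median added, as in eight of ten or more of these steps. This step's own sum, 60.6 kcal/mol, misses its barrier at ωB97M-V/def2-TZVP by 0.5 kcal/mol: within the allowance; with nothing added the two barriers lie 0.2 kcal/mol apart; this step is itself among the 164 steps counted.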